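`O=[C:4]=[CH:2]F.C1COC(C[CH:8]=[O:3])O1`

Two bonds have to be made: C2-C8 and C4-O3. In the same step, C2-C4 drops to a single bond and C8-O3 drops to a single bond. `O=[C:4]=[CH:2]F` brings C2 and C4, and `[O:3]=[CH:8]CC1OCCO1` brings C8 and O3. The fluorine stays on C2 and the side chain stays on C8, and the product `O=[C:4]1[O:3][C@H:8](CC2OCCO2)[C@H:2]1F` carries a four-membered ring of C2, C4, O3 and C8.

What has to be known before any number can be read? To begin with, where the structures come from. The saddle point and the minima on both sides of it were optimised at B3LYP-D3(BJ)/def2-SVP, and every other level is a single point on those structures. The level is B3LYP-D3(BJ)/def2-SVP in the gas phase and the energies are given in electronic energy, unless something else is named; a barrier is counted from the separated molecules. Two questions stay open. What does each other level do to the barrier of this saddle point? And how far apart do the reaction energies of this step lie from level to level?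

For the first check, set against B3LYP-D3(BJ)/def2-SVP, B3LYP/6-31G(d)//B3LYP-D3(BJ)/def2-SVP raises the barrier, counted from the separated molecules, by 5.0 kcal/mol, both in electronic energy in the gas phase. Next comes another functional in the same basis set, and set against B3LYP-D3(BJ)/def2-SVP, M06-2X/6-31G(d)//B3LYP-D3(BJ)/def2-SVP raises the barrier, counted from the separated molecules, by 3.6 kcal/mol, both in electronic energy in the gas phase. With that functional kept and the basis set changed, set against B3LYP-D3(BJ)/def2-SVP, M06-2X/def2-TZVP//B3LYP-D3(BJ)/def2-SVP raises the barrier, counted from the separated molecules, by 6.5 kcal/mol, both in electronic energy in the gas phase. What of a third functional in this basis set? Here set against B3LYP-D3(BJ)/def2-SVP, ωB97M-V/def2-TZVP//B3LYP-D3(BJ)/def2-SVP raises the barrier, counted from the separated molecules, by 5.6 kcal/mol, both in electronic energy in the gas phase. A fourth functional in this basis set remains, and set against B3LYP-D3(BJ)/def2-SVP, ωB97X-D/def2-TZVP//B3LYP-D3(BJ)/def2-SVP raises the barrier, counted from the separated molecules, by 6.8 kcal/mol, both in electronic energy in the gas phase.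

A shift gives a difference, and the height itself is still to be known. For that height, keeping the structures of the saddle point and of the minima on both sides as B3LYP-D3(BJ)/def2-SVP gave them, the barrier in electronic energy above the separated molecules in the gas phase is 4.4 kcal/mol at B3LYP-D3(BJ)/def2-SVP, 9.4 kcal/mol at B3LYP/6-31G(d), 8.0 kcal/mol at M06-2X/6-31G(d), 10.9 kcal/mol at M06-2X/def2-TZVP, 10.0 kcal/mol at ωB97M-V/def2-TZVP and 11.2 kcal/mol at ωB97X-D/def2-TZVP.

The other open question concerns the two ends of the step, with `O=C=CF` and `O=CCC1OCCO1` on one side and `O=C1O[C@H](CC2OCCO2)[C@H]1F` on the other. The starting value is a reaction energy in electronic energy between the separate, relaxed molecules of the two sides at B3LYP-D3(BJ)/def2-SVP in the gas phase that comes to -48.0 kcal/mol. Beside it stands a reaction energy in electronic energy between the separate, relaxed molecules of the two sides at B3LYP/6-31G(d)//B3LYP-D3(BJ)/def2-SVP in the gas phase that comes to -44.1 kcal/mol. The following value in the same order is a reaction energy in electronic energy between the separate, relaxed molecules of the two sides at M06-2X/6-31G(d)//B3LYP-D3(BJ)/def2-SVP in the gas phase that comes to -52.7 kcal/mol. With the basis set changed, the step has a reaction energy in electronic energy between the separate, relaxed molecules of the two sides at M06-2X/def2-TZVP//B3LYP-D3(BJ)/def2-SVP in the gas phase that comes to -46.4 kcal/mol. The third functional in that basis set gives a reaction energy in electronic energy between the separate, relaxed molecules of the two sides at ωB97M-V/def2-TZVP//B3LYP-D3(BJ)/def2-SVP in the gas phase that comes to -47.7 kcal/mol. The fourth brings a reaction energy in electronic energy between the separate, relaxed molecules of the two sides at ωB97X-D/def2-TZVP//B3LYP-D3(BJ)/def2-SVP in the gas phase that comes to -46.5 kcal/mol.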